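How far along its path does the saddle point of this step lie, how does that go with the reaction energy inside its class and from class to class, and does this step go with its class?

At the reactant end of the path, before any bond has started to change, the reaction as drawn is `C[C:9](=[O:7])[N:2](C)[SiH2:6]C1CC1>>C/[C:9]([O:7][SiH2:6]C1CC1)=[N:2]\C`. The step drawn here, read from left to right, is a 1,3-shift of a silyl group from nitrogen to oxygen.

The reactant is an amide whose nitrogen bears a silyl group. C9 carries a methyl group, a double bond to O7 and a single bond to N2. N2 has three neighbours: C9, a methyl group and Si6. O7 has C9 as its one neighbour. Si6 has four neighbours: N2, two hydrogens and the cyclopropyl group, which is attached through one of its ring carbons. That cyclopropyl group is a three-membered carbon ring, and it is drawn intact on both sides of the arrow. Neither structure carries a formal charge, and the two structures are isomers: every atom on the left appears again on the right.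

Now the changes across the arrow. Si6-O7 forms. Si6-N2 breaks. N2-C9 rises to a double bond. C9-O7 drops to a single bond. So one bond forms, one bond breaks and two bonds change their order, all in the same step. The four bonds lie among four atoms: Si6, N2, C9 and O7.

The product is a silyl imidate. There O7 has two neighbours, C9 and Si6, and N2 has two neighbours, C9 and its methyl group. C9 stands between N2 and O7 on both sides of the arrow and keeps its methyl group. Si6 keeps its two hydrogens and its cyclopropyl group, and its neighbour count stays at four, with O7 in the place of N2. The groups at the reacting atoms are therefore a methyl group on C9, a methyl group on N2, and the two hydrogens and the cyclopropyl group on Si6.

Counted from the minimum at the reactant end of the path, the energies are electronic, at B3LYP-D3(BJ)/def2-SVP in the gas phase; how far a bond has come is measured by the share made of its change in Wiberg bond order from end to end of the path. 15.1 kcal/mol up to the saddle point, +5.7 kcal/mol from end to end of the path. The saddle point in numbers: Si6-O7 1.91 Å (bond order 0.47) and Si6-N2 2.06 Å (bond order 0.43). 55%: so far, on the mean, the two forming and breaking bonds have come at the saddle point; over 46 steps of the class, computed alike, the median is 51%, and the middle eight tenths run from 48% to 55%: this step lies at the upper edge of that span, within a point of its end. Halved at the median of their reaction energies, +9.2 kcal/mol, these steps show a median of 49% at the saddle points of the less uphill half and of 53% in the other half: in this class the bonds have come less far at the saddle points of the less uphill steps; this step is of the less uphill half. Three classes, computed alike and ordered by their median reaction energies, each with that median and, behind it, the median of how far the bonds have come at its saddle points: a 1,3-dipolar cycloaddition of a nitrile imine to an alkene, 273 steps: -56.0 kcal/mol, 23%; a four-electron ring opening of a 2H-oxete, 209 steps: -27.6 kcal/mol, 48%; this step's class, 46 steps: +9.2 kcal/mol, 51%. Within 4 points of the median of this step's class: there lie eight of ten or more of its steps, and so much a next step of the class has to allow for; less far the less uphill that next step is.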